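Consider the exchange `C[N:5]=[CH2:7].C=C[N:6]([C:1]#N)[CH3:8]>>C=C[N:6]=[CH2:8].C[N:5]([C:1]#N)[CH3:7]`, in which `C=NC` and `C=C[N:6]([CH3:8])[C:1]#N` give `C=C[N:6]=[CH2:8]` and `CN(C)C#N`. How high is the barrier, and how do the breaking and the forming bond to the shifted hydrogen H8 compare at the transition state? The convention for the answer is as follows. The saddle point and the energies are the RGD1 data set's: electronic energies at B3LYP-D3/TZVP in the gas phase, each side as the set optimised it, each molecule on its own. The set assigned the saddle point to this reaction with a trained classifier and reports no path followed from it at a DFT level. Bond orders (Wiberg, IAO basis) and IAO charges are ours, at B3LYP-D3(BJ)/def2-SVP on the set's geometries.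

Read the structures. In the reactants, N6 carries a vinyl group, the cyano carbon C1 and the methyl carbon C8, and H8 is one of the hydrogens on C8. The partner is an imine with a double bond between N5 and the methylene carbon C7. In the products, the cyano group sits on N5 and the former H8 sits on C7. Two bonds form, N5-C1 and C7-H8. Two bonds break, C1-N6 and H8-C8. C8-N6 rises to a double bond and C7-N5 drops to a single bond. The reacting atoms C1, N5, C7, H8, C8 and N6 close a ring of six atoms at the transition state.

What is open is how far each of the four bonds has come in that ring. For the hydrogen, the computed geometry has H8-C8 measuring 1.42 Å at the transition state and C7-H8 measuring 1.36 Å. In shares of change, H8-C8 stands at 55% of its change in bond order, and C7-H8 stands at 51% of its change in bond order. The verdict on this pair: H8-C8 and C7-H8 are about equally far along at the transition state.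

What about the cyano carbon, held between two nitrogens? Here N5-C1 stands at 71% of its change in bond order at the transition state, and C1-N6 stands at 34% of its change in bond order. Over the whole ring, on average the four forming and breaking bonds stand at 53% of their change in bond order.

How high is the climb? The calculation gives a barrier of 63.2 kcal/mol above the separate reactants. Both sides hold an imine and a cyanamide, which raises the question of the balance between them. The answer is a 0.4 kcal/mol reaction energy. For the way back the computed figure is a reverse barrier of 62.7 kcal/mol above the separate products.

The answer: a barrier of 63.2 kcal/mol above the separate reactants at B3LYP-D3/TZVP; H8-C8 and C7-H8 equally far along at the transition state.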